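Look with me at `COC(=O)[CH2:8][C:6](C)(C)[Se@:3](C)=[O:5]`, and begin with what sits around the selenium. Se3 carries O5 and a methyl group, and it is bonded to C6. C6 is a quaternary carbon: besides Se3 it holds two methyl groups and the methylene carbon C8. C8 in turn carries the ester group and two hydrogens. Which hydrogen can O5 take? You have two kinds on offer, and that gives you a fork.

One path takes a hydrogen from the methylene carbon: `COC(=O)[CH2:8][C:6](C)(C)[Se@:3](C)=[O:5]>>COC(=O)[CH:8]=[C:6](C)C.C[Se:3][OH:5]`. In it H8-O5 forms while H8-C8 and C6-Se3 break, Se3-O5 drops to a single bond, and C8-C6 rises to a double bond. The other path takes a hydrogen from one of the methyl groups on C6: `COC(=O)C[C:6](C)([CH3:1])[Se@:3](C)=[O:5]>>COC(=O)C[C:6](C)=[CH2:1].C[Se:3][OH:5]`. There H1-O5 forms while H1-C1 and C6-Se3 break, Se3-O5 drops to a single bond, and C1-C6 rises to a double bond. Both paths end in `C[Se]O`, and what differs is the alkene. In `COC(=O)C=C(C)C` the ester group stands directly on the new double bond. In `C=C(C)CC(=O)OC` a methylene carbon stands between the double bond and the ester group.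

What would you expect from these structures alone? The forecaster reasoned that the ester group next to C8 would be the decisive feature. It reasoned that the carbonyl could delocalize the negative character developing on the carbon that gives up its hydrogen, and that a hydrogen on C8 would be easier to transfer than one on an unactivated methyl. The forecaster argued that the partly formed double bond would already be in conjugation with the ester on the methylene hydrogen path. The forecaster expected that the methylene hydrogen path would have the lower barrier, and it guessed how wide the gap between the two barriers would be.

Energies are given in electronic energy at ωB97M-V/def2-TZVP//B3LYP-D3(BJ)/def2-SVP in the gas phase and a barrier is counted from the reactant at its lowest located minimum, unless something else is named. The blind forecast that the methylene hydrogen path would have the lower barrier holds: the barrier in electronic energy above the reactant at its lowest located minimum at ωB97M-V/def2-TZVP//B3LYP-D3(BJ)/def2-SVP in the gas phase on the methyl hydrogen path, 24.4 kcal/mol, is higher than that on the methylene hydrogen path, 17.0 kcal/mol. On the size of the difference, the blind forecast of 2.0 kcal/mol for the gap by which the methylene hydrogen path would lie below the other, both barriers taken in electronic energy above the reactant at its lowest located minimum at ωB97M-V/def2-TZVP//B3LYP-D3(BJ)/def2-SVP in the gas phase, came out 5.4 kcal/mol too small.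

Now walk along each path to its saddle point, and keep your eye on the bonds that change. By bond order is meant the Wiberg bond order in the IAO basis, by charge the IAO charge, at B3LYP-D3(BJ)/def2-SVP. Take the methylene hydrogen path and its three bonds. The transition state there is s-cis: the carbonyl group on C8 has its oxygen on the same side of its bond to C8 as the forming double bond C8-C6. What is the hydrogen doing? H8-C8 and H8-O5 are about equally far along at the transition state of the methylene hydrogen path. And the bond to selenium? At the transition state of the methylene hydrogen path, H8-O5 is further along than C6-Se3, and at the transition state of the methylene hydrogen path, H8-C8 is further along than C6-Se3.

Turn to the methyl hydrogen path and ask the same of H1: H1-O5 and H1-C1 are about equally far along at the transition state of the methyl hydrogen path. Where do the two saddle points stand on their paths? The transition state is central in both paths.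

Now set the two barriers against each other: the barrier in electronic energy above the reactant at its lowest located minimum at ωB97M-V/def2-TZVP//B3LYP-D3(BJ)/def2-SVP in the gas phase of the methylene hydrogen path lies 7.4 kcal/mol below that of the methyl hydrogen path. Where does that leave the fork? The methylene hydrogen path is favoured over the methyl hydrogen path, of the paths computed. You can also read the pair from the geometry optimisation: the barrier in electronic energy above the reactant at its lowest located minimum at B3LYP-D3(BJ)/def2-SVP in the gas phase on the methyl hydrogen path, 16.6 kcal/mol, is higher than that on the methylene hydrogen path, 10.3 kcal/mol. And what about the products on each side? The reaction energy in electronic energy between the separate, relaxed molecules of the two sides at ωB97M-V/def2-TZVP//B3LYP-D3(BJ)/def2-SVP in the gas phase on the methyl hydrogen path, 3.5 kcal/mol, is higher than that on the methylene hydrogen path, -0.4 kcal/mol.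

What sets the two transition states apart? Begin with the progress of the bonds: the mean share of their change in bond order that the three forming and breaking bonds have made at the transition state of the methyl hydrogen path, 48%, is larger than that at the transition state of the methylene hydrogen path, 41%. The synchronicity gives a second comparison: the synchronicity at the transition state of the methylene hydrogen path, 0.85, is smaller than that at the transition state of the methyl hydrogen path, 0.98. Then look at the charges, beginning with what the paths share: the two paths are about the same in the charge on C6 and the charge on O5, all at the transition state. Selenium is where they part: the charge on Se3 at the transition state of the methyl hydrogen path, 0.71 e, is more negative than that at the transition state of the methylene hydrogen path, 0.78 e. Does the charge on Se3 at the transition state go along with the barrier in this pair?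

In this pair the lower barrier in electronic energy above the reactant at its lowest located minimum at ωB97M-V/def2-TZVP//B3LYP-D3(BJ)/def2-SVP in the gas phase goes with the more positive charge on Se3 at the transition state.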